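`O=[C:5]=[CH:4]Cl.FC(F)(F)[CH:9]=[O:2]`

One position varies here: the group on C9. Four groups are tried there: trifluoromethyl in `O=CC(F)(F)F`, tert-butyl in `CC(C)(C)C=O`, methoxycarbonyl in `COC(=O)C=O` and methyl in `CC=O`. Each of these aldehydes meets the same partner, `O=C=CCl`, and for the trifluoromethyl member the labelled reaction reads `O=[C:5]=[CH:4]Cl.FC(F)(F)[CH:9]=[O:2]>>O=[C:5]1[C@H:4](Cl)[C@H:9](C(F)(F)F)[O:2]1`.

What do all four share? Two bonds form, C4-C9 and C5-O2. C4-C5 drops to a single bond, and so does C9-O2. The product as drawn, `O=[C:5]1[O:2][C@@H:9](C(F)(F)F)[C@H:4]1Cl` in the trifluoromethyl case, holds a four-membered ring of three carbons and one oxygen. C4 keeps its chlorine in every member.

And what differs? The varied group is bonded directly to C9, and C9 stays joined to O2 while it takes on C4 as a new neighbour. Any change of group therefore stands right beside the reacting atoms. As drawn, the four fall into two pairs. In the methyl and tert-butyl members, the atom on C9 is a carbon that bears hydrogens in one case and methyl groups in the other. In the trifluoromethyl and methoxycarbonyl members, that carbon bears three fluorines in one case and two oxygens in the other.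

A drawing settles none of what has to be known next. How high is each barrier? Do the two pairs stay apart, or do the four mix? What else changes from member to member? How far has each new bond come at the saddle point? These questions are taken in turn, each with its own number.

Before any figure, the convention: barriers are counted from the separated molecules; unless something else is named they are given in electronic energy, in the gas phase, at ωB97M-V/def2-TZVP//B3LYP-D3(BJ)/def2-SVP. How does a member of the one pair stand beside a member of the other? The barrier in electronic energy above the separated molecules at ωB97M-V/def2-TZVP//B3LYP-D3(BJ)/def2-SVP in the gas phase for the trifluoromethyl member, 16.2 kcal/mol, is lower than that for the tert-butyl member, 17.9 kcal/mol. A careful reader asks for the two members still missing, set side by side in the same way. The barrier in electronic energy above the separated molecules at ωB97M-V/def2-TZVP//B3LYP-D3(BJ)/def2-SVP in the gas phase for the methyl member, 18.3 kcal/mol, is higher than that for the methoxycarbonyl member, 17.0 kcal/mol. How wide is the whole spread? The four barriers cover a range of 2.1 kcal/mol between the lowest and the highest value of the barrier in electronic energy above the separated molecules at ωB97M-V/def2-TZVP//B3LYP-D3(BJ)/def2-SVP in the gas phase in the series. Asked a second time, the question brings a range of 3.0 kcal/mol between the lowest and the highest value of the barrier in electronic energy above the separated molecules at B3LYP-D3(BJ)/def2-SVP in the gas phase in the series.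

What else changes along with the barrier? The quantities have to be taken one at a time, and each needs all four members before anything can be said of it.

Now the reaction energies. In rising order of the reaction energy in electronic energy between the separate, relaxed molecules of the two sides at ωB97M-V/def2-TZVP//B3LYP-D3(BJ)/def2-SVP in the gas phase: the methoxycarbonyl member, -40.4 kcal/mol, and the trifluoromethyl member, -40.4 kcal/mol, about the same; the methyl member, -38.1 kcal/mol; the tert-butyl member, -36.2 kcal/mol. Does the reaction energy go along with the barrier here?

Among the four members, in every pair that differs in both, except the tert-butyl and methyl pair, whose barriers lie close together, the lower barrier in electronic energy above the separated molecules at ωB97M-V/def2-TZVP//B3LYP-D3(BJ)/def2-SVP in the gas phase goes with the lower reaction energy between the separate, relaxed molecules of the two sides.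

The next thing to examine is the geometry of the saddle point. C5-O2 links the aldehyde oxygen to the central carbon of `O=[C:5]=[CH:4]Cl`, and its distance can be read for every member. In rising order of the length of C5-O2 at the transition state: the methyl member, 1.78 Å; the tert-butyl member, 1.85 Å, and the methoxycarbonyl member, 1.87 Å, about the same; the trifluoromethyl member, 2.09 Å. And does the C5-O2 length at the transition state go along with the barrier?

Among the four members, in every pair that differs in both, the lower barrier in electronic energy above the separated molecules at ωB97M-V/def2-TZVP//B3LYP-D3(BJ)/def2-SVP in the gas phase goes with the longer C5-O2 distance at the transition state.

The other new bond, C4-C9, still needs its distances, and here the pairs from the drawing can be kept together. In the pair with fluorine or oxygen on the carbon at C9, the optimised structures have a C4-C9 distance of 2.11 Å at the transition state of the trifluoromethyl member and a C4-C9 distance of 2.32 Å at the transition state of the methoxycarbonyl member. In the other pair they have a C4-C9 distance of 2.29 Å at the transition state of the tert-butyl member and a C4-C9 distance of 2.35 Å at the transition state of the methyl member.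

A distance alone leaves open how much of a bond is there, and a sceptic wants a second measure, properly defined. Bond orders serve for that: the bond orders are of Wiberg's kind, in the IAO basis, at B3LYP-D3(BJ)/def2-SVP. How far has each new bond come at the transition state? Take C4-C9: in rising order of the share of its change in bond order that C4-C9 has made at the transition state: the methoxycarbonyl member, 27%, and the methyl member, 27%, and the tert-butyl member, 27%, about the same; the trifluoromethyl member, 36%. Then C5-O2: in rising order of the share of its change in bond order that C5-O2 has made at the transition state: the trifluoromethyl member, 22%; the methoxycarbonyl member, 35%, and the tert-butyl member, 36%, and the methyl member, 40%, about the same.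

One question remains: where does the saddle point stand on the path from the separated molecules to the ring? The transition state is early in all four members.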